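On the left, `C1CCC(C[S:2][O:9][CH2:8][C:7]#[CH:1])C1`: S2 is divalent, bonded to O9 and to the methylene carbon of a cyclopentylmethyl group. O9 links S2 to C8, a methylene carbon bearing two hydrogens, and C8 is attached to C7, one end of the triple bond C1-C7. C1 is the terminal alkyne carbon and bears one hydrogen. On the right, `C1CCC(C[S@:2]([CH:1]=[C:7]=[CH2:8])=[O:9])C1`. The step drawn here, read from left to right, is a [2,3]-sigmatropic rearrangement of a propargylic sulfenate to an allenyl sulfoxide.

Reactant and product are isomers, with one molecule on each side. The cyclopentane ring has five carbons and none of its bonds changes. Its link to S2 runs through one methylene carbon, and that carbon stays on S2 in the product. The atoms to watch are S2, O9, C8, C7 and C1. One bond forms and one breaks: C1-S2 forms, joining the terminal alkyne carbon to sulfur, and C8-O9 breaks, cutting the oxygen from its methylene carbon. Three further bonds change order: C7-C8 rises to a double bond, O9-S2 rises to a double bond, and C1-C7 goes from triple to double. At the saddle point the reacting atoms form a ring of five atoms, running S2, O9, C8, C7, C1 and back to S2. What is new in the product: the chain C1, C7, C8 is an allene, with C1 on sulfur and a terminal methylene group at C8, and S2 is a sulfoxide sulfur, drawn with a defined configuration, bearing O9, C1 and the cyclopentylmethyl group.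

Counted from the reactant at its lowest located minimum: electronic energies, gas phase, geometries from B3LYP-D3(BJ)/def2-SVP throughout. At B3LYP-D3(BJ)/def2-SVP this step's barrier is 22.5 kcal/mol, at ωB97M-V/def2-TZVP 22.7 kcal/mol: a move by +0.2 kcal/mol. Over 65 steps of the class, computed alike, that change has a median of +1.4 kcal/mol; its middle eight tenths run from 0.0 kcal/mol to +2.8 kcal/mol: this step lies inside that span. The barrier at B3LYP-D3(BJ)/def2-SVP with the class's median added came within 1.4 kcal/mol of the barrier at ωB97M-V/def2-TZVP in eight of ten or more of these steps: allow for as much on a next step of the class. On this step itself 22.5 kcal/mol with the median added gives 23.9 kcal/mol, 1.2 kcal/mol from the 22.7 kcal/mol at ωB97M-V/def2-TZVP: within that allowance; taken as it is, the barrier at B3LYP-D3(BJ)/def2-SVP misses that at ωB97M-V/def2-TZVP by 0.2 kcal/mol; this step is one of the 65 steps counted.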